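The bonds to follow can be read from `CC(C)[C@H:2]1[CH2:8][C:4](C(F)(F)F)=[N:5]1>>CC(C)/[CH:2]=[N:5]/[C:4](C(F)(F)F)=[CH2:8]`: C8-C2 breaks, C8-C4 rises to a double bond, N5-C2 rises to a double bond, and C4-N5 drops to a single bond. The reactant holds a ring of four atoms, and the product holds no ring. The isopropyl group stands on C2 and the trifluoromethyl group on C4. The step drawn here, read from left to right, is a four-electron ring opening of a 1-azetine.

How high is the barrier to this opening? Is there one number for it, or several? How far does the figure move when the kind of energy is changed, and how far when the level of theory is changed over the same geometries?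

Unless something else is named, barriers are counted from the reactant at its lowest located minimum and given in electronic energy, in the gas phase, at ωB97M-V/def2-TZVP//B3LYP-D3(BJ)/def2-SVP. On that footing, the calculation finds a barrier that comes to 34.4 kcal/mol in electronic energy above the reactant at its lowest located minimum at ωB97M-V/def2-TZVP//B3LYP-D3(BJ)/def2-SVP in the gas phase.

The kinds of energy can now be taken in turn. Zero-point energy comes in next, with a barrier that comes to 32.4 kcal/mol in electronic energy with zero-point energy above the reactant at its lowest located minimum at ωB97M-V/def2-TZVP//B3LYP-D3(BJ)/def2-SVP in the gas phase. Enthalpy is the following kind, and the computed value is a barrier that comes to 32.5 kcal/mol in enthalpy above the reactant at its lowest located minimum at ωB97M-V/def2-TZVP//B3LYP-D3(BJ)/def2-SVP in the gas phase. Free energy brings a barrier that comes to 31.7 kcal/mol in free energy (harmonic, 1 atm) above the reactant at its lowest located minimum at ωB97M-V/def2-TZVP//B3LYP-D3(BJ)/def2-SVP in the gas phase. With the standard state changed, the free energy stands as a barrier that comes to 31.7 kcal/mol in free energy (harmonic, 1 M) above the reactant at its lowest located minimum at ωB97M-V/def2-TZVP//B3LYP-D3(BJ)/def2-SVP in the gas phase.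

The treatment of low modes after Grimme gives each vibration an entropy between that of a harmonic oscillator and that of a free rotor, closer to the rotor the softer the vibration, while zero-point energy and enthalpy stay harmonic. Under this treatment the saddle point has a barrier that comes to 32.1 kcal/mol in free energy (low modes after Grimme, 1 atm) above the reactant at its lowest located minimum at ωB97M-V/def2-TZVP//B3LYP-D3(BJ)/def2-SVP in the gas phase. The same treatment at the other standard state yields a barrier that comes to 32.1 kcal/mol in free energy (low modes after Grimme, 1 M) above the reactant at its lowest located minimum at ωB97M-V/def2-TZVP//B3LYP-D3(BJ)/def2-SVP in the gas phase.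

The level of theory is the remaining variable, with the geometries held fixed. On the geometries optimised at B3LYP-D3(BJ)/def2-SVP, the saddle point's and those of the minima on both sides, the barrier in electronic energy above the reactant at its lowest located minimum in the gas phase comes to 31.5 kcal/mol at B3LYP-D3(BJ)/def2-SVP, 32.1 kcal/mol at B3LYP-D3(BJ)/6-31G(d), 34.0 kcal/mol at M06-2X/def2-TZVP, 35.4 kcal/mol at ωB97X-D/def2-TZVP and 34.4 kcal/mol at ωB97M-V/def2-TZVP. Set against the geometries' own level, the comparisons run as follows. From B3LYP-D3(BJ)/def2-SVP to B3LYP-D3(BJ)/6-31G(d)//B3LYP-D3(BJ)/def2-SVP the barrier, counted from the reactant at its lowest located minimum, moves by 0.6 kcal/mol: the two values count as about the same; both barriers are in electronic energy in the gas phase. In the next comparison, from B3LYP-D3(BJ)/def2-SVP to M06-2X/def2-TZVP//B3LYP-D3(BJ)/def2-SVP the barrier, counted from the reactant at its lowest located minimum, rises by 2.5 kcal/mol; both barriers are in electronic energy in the gas phase. In the remaining one, from B3LYP-D3(BJ)/def2-SVP to ωB97X-D/def2-TZVP//B3LYP-D3(BJ)/def2-SVP the barrier, counted from the reactant at its lowest located minimum, rises by 3.9 kcal/mol; both barriers are in electronic energy in the gas phase.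

The step leads to the open chain. The opening has a reaction energy of -9.9 kcal/mol in electronic energy between the minima at the two ends of the path at B3LYP-D3(BJ)/def2-SVP in the gas phase. The path shows a reaction energy of -6.0 kcal/mol in electronic energy between the minima at the two ends of the path at ωB97M-V/def2-TZVP//B3LYP-D3(BJ)/def2-SVP in the gas phase.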